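The groups on the reacting atoms can be read straight from the drawing: `COC(=O)[N:8]=[N+:1]=[N-:5].CCO[CH:3]=[C:6](C)C>>CCO[C@H:3]1[N:5]=[N:1][N:8](C(=O)OC)[C:6]1(C)C`. N8 stands at one end of the three-nitrogen chain and carries the methoxycarbonyl group. N1 stands in the middle of that chain, and N5 at its other end carries no group. On the other molecule, C3 carries an ethoxy group and one hydrogen, while C6 carries two methyl groups.

Which bonds must change? N8-C6 and N5-C3 are the two new bonds, and they close a five-membered ring of C3, N5, N1, N8 and C6. In the drawn product, C6-C3 is a single bond and N8-N1 is a single bond.

The step drawn here, read from left to right, is a 1,3-dipolar cycloaddition of an azide to an alkene.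

At which level was the geometry found? The saddle point and the minima on both sides were optimised at B3LYP-D3(BJ)/def2-SVP in gas phase. At the saddle point the reacting atoms form a ring of five atoms. Four further levels are single points on those structures.

Two questions are open. How far does the barrier differ from level to level, and what value does each level give? For all that comes, energies are given in electronic energy at B3LYP-D3(BJ)/def2-SVP in the gas phase and a barrier is counted from the separated molecules, unless something else is named.

What does the first single point do to the barrier? In electronic energy in the gas phase, the change from B3LYP-D3(BJ)/def2-SVP to B3LYP/6-31G(d)//B3LYP-D3(BJ)/def2-SVP raises the barrier, counted from the separated molecules, by 6.8 kcal/mol.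

The second single point keeps the basis set of the geometry's own level. Here, in electronic energy in the gas phase, the change from B3LYP-D3(BJ)/def2-SVP to B3LYP/def2-SVP//B3LYP-D3(BJ)/def2-SVP raises the barrier, counted from the separated molecules, by 8.1 kcal/mol.

The third changes the basis set and leaves the rest of the level's name as it stands. For this one, in electronic energy in the gas phase, the change from B3LYP-D3(BJ)/def2-SVP to B3LYP-D3(BJ)/def2-TZVP//B3LYP-D3(BJ)/def2-SVP raises the barrier, counted from the separated molecules, by 4.4 kcal/mol.

The fourth again keeps the basis set and carries a new functional. Here, in electronic energy in the gas phase, the change from B3LYP-D3(BJ)/def2-SVP to ωB97X-D/def2-SVP//B3LYP-D3(BJ)/def2-SVP raises the barrier, counted from the separated molecules, by 5.7 kcal/mol.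

How high, then, is the barrier itself at each of these levels? Keeping the structures of the saddle point and of the minima on both sides as B3LYP-D3(BJ)/def2-SVP gave them, the barrier in electronic energy above the separated molecules in the gas phase is 13.3 kcal/mol at B3LYP-D3(BJ)/def2-SVP, 20.1 kcal/mol at B3LYP/6-31G(d), 21.4 kcal/mol at B3LYP/def2-SVP, 17.7 kcal/mol at B3LYP-D3(BJ)/def2-TZVP and 19.0 kcal/mol at ωB97X-D/def2-SVP.

Now the reaction energies, with the geometry's own level at the head and the single points in the same order. The calculation has a reaction energy of -30.2 kcal/mol at B3LYP-D3(BJ)/def2-SVP in the gas phase, in electronic energy, between the separate, relaxed molecules of the two sides. The first single point comes to a reaction energy of -23.4 kcal/mol at B3LYP/6-31G(d)//B3LYP-D3(BJ)/def2-SVP in the gas phase, in electronic energy, between the separate, relaxed molecules of the two sides. The second comes to a reaction energy of -22.2 kcal/mol at B3LYP/def2-SVP//B3LYP-D3(BJ)/def2-SVP in the gas phase, in electronic energy, between the separate, relaxed molecules of the two sides. The third comes to a reaction energy of -22.7 kcal/mol at B3LYP-D3(BJ)/def2-TZVP//B3LYP-D3(BJ)/def2-SVP in the gas phase, in electronic energy, between the separate, relaxed molecules of the two sides. The fourth comes to a reaction energy of -36.6 kcal/mol at ωB97X-D/def2-SVP//B3LYP-D3(BJ)/def2-SVP in the gas phase, in electronic energy, between the separate, relaxed molecules of the two sides. Outside that comparison, ωB97M-V/def2-TZVP, which benchmarks usually find more accurate, gives this step a barrier of 21.8 kcal/mol and a reaction energy of -33.1 kcal/mol on the same geometries.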